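The groups at the reacting atoms can be read straight off the drawing: `CC(C)(c1cccnc1)[C:1]#[CH:9].C[S:3][OH:5]>>CC(C)(c1cccnc1)/[CH:1]=[CH:9]/[S@@:3](C)=[O:5]`.

As drawn, from left to right, this step is a syn addition of a sulfenic acid to an alkyne over five centres, giving the vinyl sulfoxide.

On the left, the alkyne `[CH:9]#[C:1]C(C)(C)c1cccnc1` ends in C9, which carries one hydrogen. Its other alkyne carbon, C1, is joined to a carbon holding two methyl groups and a pyridine ring, attached meta to the ring nitrogen. The other molecule, `C[S:3][OH:5]`, is the sulfenic acid with a methyl group on sulfur: S3 carries that methyl group and O5, and O5 carries H5. On the right stands one molecule, `C[S@@:3](=[O:5])/[CH:9]=[CH:1]/C(C)(C)c1cccnc1`, an alkene with a methyl sulfoxide group on C9. The new bonds are C9-S3 and C1-H5, and O5-H5 is gone. H5 passes from O5 to C1. C1-C9, triple in the alkyne, is drawn double in the product. The sulfur-oxygen bond, single in the acid, is drawn double in the sulfoxide, and S3 is drawn with a defined configuration. C1 and C9 each carry one hydrogen in the product. Across the double bond, S3 and the carbon with the two methyl groups stand trans, as drawn.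

The energies are electronic, in the gas phase; the geometries come from B3LYP-D3(BJ)/def2-SVP and stay the same at both levels; each reaction energy is taken between the separate, relaxed molecules of the two sides. This step's reaction energy is -28.7 kcal/mol at M06-2X/def2-TZVP and -31.7 kcal/mol at ωB97M-V/def2-TZVP, a shift of -3.0 kcal/mol. For this class (289 counted steps), the same change of level shifts the reaction energy by -2.9 kcal/mol in the median, by -3.4 kcal/mol to -2.6 kcal/mol in eight of ten; this step, one of those counted, lies inside that span. Given a further step of the class, the estimate of the reaction energy at ωB97M-V/def2-TZVP is the value at M06-2X/def2-TZVP less 2.9 kcal/mol, with a margin of 0.5 kcal/mol, as far as that span reaches from the median; the margin tells how well the one level can stand in for the other in this class, not how accurate either is. On this step: -28.7 kcal/mol less 2.9 kcal/mol gives -31.6 kcal/mol, against -31.7 kcal/mol at ωB97M-V/def2-TZVP; the difference, 0.1 kcal/mol, is inside the margin.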